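The forecaster thought of a ring closing when it saw this drawing: `[CH2:5]=[S+:6][O-:9].C/[CH:2]=[CH:1]\c1cccnc1>>C[C@H:2]1[O:9][S:6][CH2:5][C@H:1]1c1cccnc1`. As drawn, from left to right, this step is a 1,3-dipolar cycloaddition of a sulfine (a thiocarbonyl oxide) to an alkene. Partner A is `[CH2:5]=[S+:6][O-:9]`, which bears C5, S6 and O9, and partner B is `C/[CH:2]=[CH:1]\c1cccnc1`, which bears C1 and C2.

I read the drawing before anything else. C1 bears the pyridine ring and C2 bears the methyl group. Two bonds form: C5-C1 and O9-C2. C1-C2 drops to a single bond. C5-S6 drops to a single bond too. The product ring has five atoms: C1, C2, O9, S6 and C5. That much is fixed.

Now the forecaster's reasoning, step by step. The forecaster thought of C5 as the soft end of the dipole. It reasoned that this end should pair with C1. The forecaster reasoned that a charge or radical developing on C1 would spread into the pyridine ring. It expected C5-C1 to be the shorter forming bond at the transition state. The forecaster judged the oxygen end to be the harder one. It expected O9-C2 to be the longer forming bond, with only a methyl group on C2. The forecaster argued that partner A would be a weak dipole and partner B only mildly activated. It concluded that neither frontier-orbital pairing would be strong. It judged the barrier from that weakness. The forecaster pictured the pi bonds as partly broken and both new bonds as still long. It concluded that the transition state should stand near the middle of the path.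

I go to the saddle point now, one bond at a time. The optimised structure has C5-C1 measuring 2.22 Å at the transition state. The forecast of 2.22 Å for C5-C1 was exactly right, which counts as a hit. The other new bond comes out with O9-C2 measuring 2.16 Å. The forecast of 2.38 Å for O9-C2 was 0.22 Å too long. The guess that C5-C1 would be the shorter forming bond does not hold: O9-C2 is slightly shorter. The finished ring has C5-C1 measuring 1.55 Å at the product end of the path and O9-C2 measuring 1.42 Å.

Lengths alone leave a question open. How far has the step come? Charges are IAO charges and bond orders are Wiberg bond orders in the IAO basis, at B3LYP-D3(BJ)/def2-SVP. At the saddle point I find a bond order of 0.38 for C5-C1 at the transition state and a bond order of 0.32 for O9-C2. The old bonds stand at a bond order of 1.36 for C5-S6, a bond order of 1.44 for C1-C2 and a bond order of 1.14 for S6-O9. C5-C1 has made 38% of its change in bond order, and O9-C2 has made 34% of its change in bond order. On average the two forming bonds stand at 36% of their change in bond order. The blind forecast that the transition state would be central does not hold: the transition state is early. I also note a synchronicity of 0.94 at the transition state. C5-C1 and O9-C2 are about equally far along at the transition state. The path has a single stage.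

Charge is my next stop. Partner A has taken up 0.10 e of charge at the transition state, and partner B has given up 0.10 e of charge at the transition state.

Which pair of frontier orbitals stands closer? The gap from the HOMO of partner B to the LUMO of partner A at B3LYP-D3(BJ)/def2-SVP, 4.1 eV, is smaller than the gap from the HOMO of partner A to the LUMO of partner B at B3LYP-D3(BJ)/def2-SVP, 6.1 eV.

I turn to energy now. Unless something else is named, an energy here is an electronic energy at ωB97M-V/def2-TZVP on geometries from B3LYP-D3(BJ)/def2-SVP in the gas phase, and a barrier is counted from the complex of the two partners. First I split the cost between the partners. The 14.4 kcal/mol of electronic energy to distort partner A, the 8.5 kcal/mol of electronic energy to distort partner B and the electronic interaction energy of -13.6 kcal/mol between them add up to the barrier of 9.3 kcal/mol in electronic energy above the separated molecules at B3LYP-D3(BJ)/def2-SVP in the gas phase. The ring closure comes with a -31.7 kcal/mol reaction energy in electronic energy between the minima at the two ends of the path at ωB97M-V/def2-TZVP//B3LYP-D3(BJ)/def2-SVP in the gas phase.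

One number remains, the climb from the complex. The calculation gives a barrier of 26.1 kcal/mol in electronic energy above the complex of the two partners at ωB97M-V/def2-TZVP//B3LYP-D3(BJ)/def2-SVP in the gas phase. The blind forecast of 23.0 kcal/mol for the barrier in electronic energy above the complex of the two partners at ωB97M-V/def2-TZVP//B3LYP-D3(BJ)/def2-SVP in the gas phase was 3.1 kcal/mol too low.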